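Which groups sit on the atoms that react? They stand in the drawn step, `C[C:6](=O)[NH2:2].C[C:3](O)=[C:9](C)C>>C[C:6](=O)[C@@:3](C)(O)[C:9](C)(C)[NH2:2]`.

The steps classed with this one are steps that start from two molecules, taken from a public data set and computed anew; they share one pattern of bonds with it: a carbon-carbon bond forms, a carbon-nitrogen bond forms, a carbon-nitrogen bond breaks and a carbon-carbon double bond becomes a single bond. In the steps of one class the same bonds change and the same ones share an atom; the members have at most 10 non-hydrogen atoms.

What are the two molecules? One is acetamide, `C[C:6]([NH2:2])=O`. Its carbonyl carbon C6 bears a methyl group, the carbonyl oxygen and the amino nitrogen N2, and N2 carries two hydrogens. The other is an enol, `C[C:9](C)=[C:3](C)O`. Its carbon C3 bears a methyl group and a hydroxyl group, and its carbon C9 bears two methyl groups. The double bond of the enol joins C3 to C9, and neither of these two carbons holds a hydrogen.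

Which bonds change between these atoms? C3-C6 forms, and it joins the hydroxyl-bearing carbon of the enol to the carbonyl carbon of the acetamide. C9-N2 forms, and it joins the dimethyl-substituted carbon of the enol to the amino nitrogen. C6-N2 breaks, which parts the amino nitrogen from the carbonyl carbon. C3-C9 drops to a single bond.

What shape do the reacting atoms take at the saddle point? There C3, C6, N2 and C9 form a ring of four atoms.

What does each reacting atom bear in the product, `C[C:6](=O)[C@@:3](C)(O)[C:9](C)(C)[NH2:2]`? C6 is now a ketone carbon, with its methyl group, its oxygen and C3. C3 is a stereocentre, with its methyl group, its hydroxyl group, C6 and C9. C9 carries its two methyl groups, C3 and the amino group of N2.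

Both barriers count from the separated molecules, at B3LYP-D3(BJ)/def2-SVP, with geometries and harmonic frequencies of that level, as ideal gases at 298.15 K and 1 atm each; in this class two molecules meet at the saddle point. The Gibbs free energy of activation is the electronic barrier plus the changes in zero-point energy and thermal enthalpy, plus the entropy term, which is minus the temperature times the change in entropy. This step's barrier is 51.5 kcal/mol in electronic energy and 68.8 kcal/mol in free energy: a correction of +17.3 kcal/mol. The entropy term alone comes to +17.7 kcal/mol: at the saddle point two molecules move as one unit, and free motion has turned into vibration. +14.1 kcal/mol is the median correction over 210 of the class's steps, and +12.6 kcal/mol to +15.5 kcal/mol holds four in five of them; the step told here lies over that range. The rule to carry over: electronic barrier plus 14.1 kcal/mol gives the barrier in free energy, within 1.5 kcal/mol for at least four in five counted steps. Checked on this step itself: 65.6 kcal/mol from the rule, 68.8 kcal/mol from the calculation, a distance of 3.2 kcal/mol, outside the margin.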